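The methyl member: `C[C:6]#[N+:5][S-:7].CC(=O)O[C:9]1=[CH:2]CCC1>>CC(=O)O[C@@:9]12CCC[C@@H:2]1[S:7][N:5]=[C:6]2C`. The difluoromethyl member: `FC(F)[C:6]#[N+:5][S-:7].CC(=O)O[C:9]1=[CH:2]CCC1>>CC(=O)O[C@@:9]12CCC[C@@H:2]1[S:7][N:5]=[C:6]2C(F)F`. The pair shown is made of two reactions of a single class: from left to right as drawn, a 1,3-dipolar cycloaddition of a nitrile sulfide to an alkene each time.

Same in both members: the alkene partner, a cyclopentene with an acetate ester attached through oxygen at C9, and with C2 as the other end of the double bond. The left-hand side of each reaction holds that alkene and a separate nitrile sulfide, a three-atom chain with C6 triple-bonded to N5 and N5 single-bonded to S7, a positive formal charge drawn on N5 and a negative one on S7. The right-hand side of each is one neutral molecule with two five-membered rings sharing a bond. One ring comes from the alkene; the new ring holds one sulfur, one nitrogen and three carbons.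

Note for later: two bonds form in both members, C6-C9 and S7-C2. C9-C2 drops to a single bond, and it is the bond the two rings share. C6-N5 is triple on the left and double on the right. The two formal charges are gone.

The one change between the members is the group on C6: a methyl group in the methyl member, a difluoromethyl group in the difluoromethyl member. On the left-hand side it sits directly on C6, the carbon end of the nitrile sulfide, so it is on an atom whose bonds change. On the right-hand side it sits on that same atom, now a ring carbon joined to C9 and double-bonded to N5.

The same structures, optimised at B3LYP-D3(BJ)/def2-SVP, are used for both kinds of energy, and the harmonic frequencies come from that level; either member's reaction energy is a difference between the separate, relaxed molecules of the two sides: right-hand side less left-hand side; what is compared throughout is the reaction energy at B3LYP-D3(BJ)/def2-SVP in the gas phase; two reaction energies within 1.0 kcal/mol of each other are too close to call; otherwise the more negative one is named as the lower; zero-point correction means adding, for each molecule, the energy that its harmonic vibrations keep at absolute zero. For the reaction energy in electronic energy the calculation returns -44.8 kcal/mol for the methyl member and -55.9 kcal/mol for the difluoromethyl member; the difluoromethyl member's reaction energy is the lower of the two, by 11.1 kcal/mol. The methyl member has a reaction energy of -41.0 kcal/mol in the zero-point-corrected energy, the difluoromethyl member one of -52.1 kcal/mol; the difluoromethyl member's reaction energy is the lower of the two, by 11.1 kcal/mol. The difluoromethyl member's reaction energy less the methyl member's equals the energy of an exchange on paper, in which the difluoromethyl member's reaction runs forwards and the methyl member's backwards. The methyl member's reaction energy shifts by +3.8 kcal/mol between electronic energy and the zero-point-corrected energy; the difluoromethyl member's shifts by +3.8 kcal/mol; the difference is -11.1 kcal/mol both times: unchanged to the tenth. The count for this class covers 1,131 pairs built from 621 reactions: this change of the kind of energy shifts a reaction energy by 3.9 kcal/mol and the difference within a pair by 0.3 kcal/mol, median sizes; in eight pairs out of ten the difference changes by at most 0.7 kcal/mol; for the 879 pairs that can be ranked in electronic energy, the ranking in the zero-point-corrected energy is the same in 833, reversed in none and too close to call in 46; this pair was itself counted. If a further pair from the class is to be judged, the difference in the zero-point-corrected energy can be put equal to the one in electronic energy, a rule that is off by 0.7 kcal/mol or less eight times out of ten; in 833 of the 879 ranked pairs the lower member stays the same; for a single reaction energy the median shift is 3.9 kcal/mol, two times the difference's 0.3 kcal/mol or more; what is measured is the change of the kind of energy, not the error of the harmonic treatment. The rule holds exactly here: the difference is the same to the tenth at both settings; the ranking is the same both times: the difluoromethyl member lies lower in electronic energy and in the zero-point-corrected energy.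

How often such an estimate holds was counted on some computed cases of the class; for further cases it may hold less often.

On the same geometries the more reliable ωB97M-V/def2-TZVP gives electronic reaction energies of -52.4 kcal/mol for the methyl member and -63.4 kcal/mol for the difluoromethyl member.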